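Groups on the reacting atoms, read off `C[BH-:1](C)[O+:6]=[CH:5]Cc1cccc(C(F)(F)F)c1>>C[B:1](C)[O:6][CH2:5]Cc1cccc(C(F)(F)F)c1`: B1 carries two methyl groups, the hydrogen H1 and O6, while C5 carries one hydrogen of its own and a methylene group that links it to a benzene ring. That ring bears a trifluoromethyl group meta to the methylene link. O6 has no substituent besides B1 and C5.

The left-hand species, `C[BH-:1](C)[O+:6]=[CH:5]Cc1cccc(C(F)(F)F)c1`, is a single molecule: the oxygen of an aldehyde bound to the boron of dimethylborane. It has a formal negative charge on B1 and a formal positive charge on O6, and O6 is joined to C5 by a double bond. The right-hand species, `C[B:1](C)[O:6][CH2:5]Cc1cccc(C(F)(F)F)c1`, has no formal charges. There B1 has three neighbours, its two methyl groups and O6, and O6 is singly bound to both B1 and C5. C5 now bears two hydrogens, the former H1 among them, along with the same methylene group, so the chain from O6 to the benzene ring runs through two methylene carbons.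

The step drawn here, read from left to right, is a hydride shift from boron to carbon in the Lewis adduct of a borane and a carbonyl compound.

Four bonds are in play, all among B1, H1, C5 and O6. H1-C5 forms, a new bond between the hydrogen on boron and the carbon of the double bond. B1-H1 breaks. C5-O6 drops to a single bond. B1-O6 is drawn as a single bond on both sides. B1 and C5 are both bonded to O6 in each structure, so H1 moves across from one neighbour of O6 to the other. Counting neighbours makes the bookkeeping easy: B1 goes from four to three, and C5 goes from three to four. The two methyl groups stay on B1, the methylene group stays on C5, and no bond of the benzene ring or the trifluoromethyl group changes as drawn. How far have H1-C5 and B1-H1 come at the saddle point of this shift?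

Energies are electronic, at B3LYP-D3(BJ)/def2-SVP in the gas phase, counted from the minimum at the reactant end of the path; how far a bond has come means the share made of its change in Wiberg bond order between the path's two ends. The barrier comes to 10.6 kcal/mol, the reaction energy to -47.6 kcal/mol. At the saddle point H1-C5 measures 1.92 Å (bond order 0.10) and B1-H1 measures 1.25 Å (bond order 0.80). 13%: so far, on the mean, the two forming and breaking bonds have come at the saddle point; over 85 steps of the class, computed alike, the median is 10%, and the middle eight tenths run from 4% to 14%: this step lies at the upper edge of that span, within a point of its end. Cut in two at their median reaction energy, -37.5 kcal/mol, these steps part so: the more downhill half has its saddle points at a median of 12%, the other half at 10%: 2 points apart, the more downhill half the further along, but step by step the tie is weak (a correlation of -0.16 between reaction energy and progress; short of -0.50): in this class the two halves do not part clearly; this step is of the more downhill half. The 116 classes computed alike, cut in three by their median reaction energies: in the most downhill third (-107.7 kcal/mol to -31.9 kcal/mol) the classes' saddle points lie at a median of 27%, in the middle third at 40%, in the third at the uphill end (-6.0 kcal/mol to +37.8 kcal/mol) at 51%; this step's class, at -37.5 kcal/mol, is of the first third; for related steps textbooks know this direction, the more downhill the earlier the saddle point, as the Hammond postulate; inside this step's own class, as said, the halves do not show it. Within 6 points of the median of this step's class: there lie eight of ten or more of its steps, and so much a next step of the class has to allow for.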